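`CO[B:9](OC)[CH2:3]/[CH:7]=[CH:4]/Cl.FC[CH:6]=[O:2]`

Two methoxy groups and the methylene carbon C3 sit on the boron atom B9 of `CO[B:9](OC)[CH2:3]/[CH:7]=[CH:4]/Cl`. C3 is bonded to C7, and C7 is double-bonded to C4, which carries a chlorine atom. In `FC[CH:6]=[O:2]`, a fluoromethyl group sits on the carbonyl carbon C6, and O2 is the carbonyl oxygen. The reaction as drawn is `CO[B:9](OC)[CH2:3]/[CH:7]=[CH:4]/Cl.FC[CH:6]=[O:2]>>CO[B:9](OC)[O:2][C@H:6](CF)[C@@H:4](Cl)[CH:7]=[CH2:3]`.

The step drawn here, read from left to right, is an allylboration of an aldehyde.

What are the molecules on the two sides? On the left stand a dimethyl ester of a chloroallyl boronic acid and fluoroacetaldehyde. On the right stands the single product `[CH2:3]=[CH:7][C@H:4](Cl)[C@@H:6](CF)[O:2][B:9](OC)OC`, a borate ester in which B9 is bonded to three oxygen atoms.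

Which bonds are new, and which are gone? C4-C6 and B9-O2 are new bonds on the product side. C3-B9 is lost.

Which drawn bonds change their order? C7-C3 rises to a double bond. C4-C7 drops to a single bond, and O2-C6 drops to a single bond.

What stands at the two joined carbons in the product? C4 now bears a vinyl group made of C7 and C3, and C4 and C6 are both drawn as stereocentres.

Electronic energies in the gas phase are used throughout; a reaction energy is the difference between the separate, relaxed molecules of the two sides; the geometries come from B3LYP-D3(BJ)/def2-SVP and stay the same at both levels. This step's reaction energy is -49.5 kcal/mol at B3LYP-D3(BJ)/def2-SVP and -41.8 kcal/mol at B3LYP-D3(BJ)/def2-TZVP; the shift is +7.7 kcal/mol. Over 98 counted steps of this class, the median shift is +6.1 kcal/mol and eight of ten fall between +5.1 kcal/mol and +6.9 kcal/mol; this step, one of those counted, lies over that span. As to a further step of the class, the class's rule gives that step's reaction energy at B3LYP-D3(BJ)/def2-TZVP as the one at B3LYP-D3(BJ)/def2-SVP plus 6.1 kcal/mol, with a margin of 1.0 kcal/mol (how far that span reaches from its median); the margin is on the shift between the two levels alone, not on how accurate either level is. This step by the rule: -49.5 kcal/mol plus 6.1 kcal/mol comes to -43.4 kcal/mol; at B3LYP-D3(BJ)/def2-TZVP the calculation gives -41.8 kcal/mol, a gap of 1.6 kcal/mol, outside the margin.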